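`O=[C:3]1[CH:8]=[C:9](Cl)[C@H:5]1Br`

A: C3-C5, C3-C8, C9-C5 and C8-C9 are the four bonds at stake in `O=[C:3]1[CH:8]=[C:9](Cl)[C@H:5]1Br>>O=[C:3]=[CH:8]/[C:9](Cl)=[CH:5]\Br`. C3-C5 breaks, and no new bond forms between atoms that were apart.

B: Read the reactant for me. What is in the ring?

A: `O=[C:3]1[CH:8]=[C:9](Cl)[C@H:5]1Br` is a four-membered ring of four carbons. C3 carries the carbonyl oxygen. C8 carries a hydrogen and is double-bonded to C9, which carries chlorine. C5 is joined to both C9 and C3, carries bromine and a hydrogen, and is the one stereocentre.

B: Which atoms lose a bonding partner?

A: C3 and C5 each lose one neighbour, and C8 and C9 keep theirs.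

B: With C3-C5 gone, what has to change along the carbons?

A: They make an open chain: C3, C8, C9 and C5 in that sequence. C3-C8 rises to a double bond, C9-C5 rises to a double bond, and C8-C9 drops to a single bond. C3 is then the ketene carbon, double-bonded to both its oxygen and C8.

B: Count the double bonds on each side for me.

A: The reactant has two, the carbonyl and C8-C9. The product has three: the carbon-oxygen bond, C3-C8 and C9-C5.

B: Where do the halogens end up?

A: Chlorine stays on C9 and bromine stays on C5, so the chain runs from oxygen at one end to bromine at the other. In `O=[C:3]=[CH:8]/[C:9](Cl)=[CH:5]\Br` as drawn, bromine and C8 stand on the same side of C9-C5, and chlorine stands on the other. C5 has a double bond there, so its stereocentre is gone.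

B: How high is the saddle point between these two structures?

A: Each number in a solvent rests on single points at the gas-phase geometries, in electronic energy at B3LYP-D3(BJ)/def2-SVP, and is set against the gas phase; the barrier is counted from the minimum at the reactant end of the path; up to 0.5 kcal/mol counts as about the same. The calculation finds a barrier of 28.7 kcal/mol in the gas phase for this ring opening.

B: With the conductor-like model, acetonitrile raises the barrier by 1.9 kcal/mol; toluene raises it by 1.0 kcal/mol.

A: With SMD, acetonitrile raises the barrier by 2.4 kcal/mol; toluene raises it by 1.6 kcal/mol.

B: Between the conductor-like model and SMD the barrier differs most for toluene: by 0.6 kcal/mol, SMD's being the higher.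

A: Charges are IAO charges.

B: The labelled atoms are the four ring carbons as drawn, C3 with the oxygen, C8 with its hydrogen, C9 with chlorine and C5 with bromine; at them C3-C5 breaks, C3-C8 and C9-C5 rise to a double bond, and C8-C9 drops to a single bond.

A: Signs aside, the labelled atoms bear 0.28 e more charge at the transition state than at the reactant end of the path. Take 100 steps computed alike whose labelled atoms bear over 0.10 e more charge, signs aside, at the transition state: acetonitrile in the conductor-like model lowers the barrier in 64 of them, leaves it about the same in 21 and raises it in 15; this step is among the 15 with the higher barrier; in SMD acetonitrile raises this step's barrier.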